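Take the labels in `[BH3-:9][NH3+:6].COc1ccccc1C[CH:7]=[O:8]>>[BH2:9][NH2:6].COc1ccccc1C[CH2:7][OH:8]` and name the bonds that have to be made and broken: H6-O8 and H9-C7 form, H6-N6 and B9-H9 break. The step drawn here, read from left to right, is a transfer of two hydrogens from an amine borane to a carbonyl group.

What are you looking at on the left? The amine borane is `[BH3-:9][NH3+:6]`. It has one boron atom, B9, bonded to one nitrogen atom, N6. The boron carries three hydrogens, the nitrogen carries three hydrogens, and as drawn the boron has a formal negative charge and the nitrogen a formal positive one. Of those six hydrogens, two take part in the step: H9 on B9 and H6 on N6.

Its partner is `COc1ccccc1C[CH:7]=[O:8]`, an aldehyde. Which atoms react there? C7 and O8, the carbonyl carbon and its oxygen, joined by a double bond. And what sits on them? O8 carries nothing beyond C7. C7 carries one hydrogen and a methylene group. That methylene group joins C7 to a benzene ring, and the ring carbon next to the one holding the methylene bears a methoxy group. None of these atoms carries a label, and none of their bonds changes in the step.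

Now run the step forward. Where does each hydrogen go? H9 goes from boron to carbon: B9-H9 breaks and H9-C7 forms. H6 goes from nitrogen to oxygen: H6-N6 breaks and H6-O8 forms. C7-O8 drops to a single bond.

What stands on the right, then? One product is `[BH2:9][NH2:6]`, with B9 and N6 still joined, two hydrogens on each, and the formal charges gone. The other is `COc1ccccc1C[CH2:7][OH:8]`, an alcohol. In it, C7 carries the former H9, the hydrogen it had from the start, the methylene group and O8, and O8 carries the former H6. You can now count what passes between the partners: the amine borane gives up one hydrogen from each of its two central atoms, and the aldehyde takes up one hydrogen on each atom of its carbonyl group.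

At B3LYP-D3(BJ)/def2-SVP in the gas phase: electronic energies, counted from the complex of the two partners; a bond's progress is the share made of its change in Wiberg bond order between the path's two ends. 13.0 kcal/mol is the barrier, -17.0 kcal/mol the reaction energy. The saddle point in numbers: H6-O8 1.35 Å (bond order 0.30), H9-C7 1.41 Å (bond order 0.41), H6-N6 1.16 Å (bond order 0.59) and B9-H9 1.36 Å (bond order 0.53). The 97 steps of its class, computed alike, have a median of 38% for how far the four forming and breaking bonds have come at the saddle point, and eight of ten lie between 35% and 41%; here it is 37% on the mean: this step lies inside that span. These steps split at their median reaction energy, -15.3 kcal/mol: the more downhill half has its saddle points at a median of 38%, the other half at 39%: in this class the two halves do not part clearly; this step is of the more downhill half. Beside two other classes computed alike, from the most downhill on, each with its median reaction energy and the median of how far the bonds have come at its saddle points: 165 steps of the kind a Curtius rearrangement: -47.7 kcal/mol, 35%; this step's own class, 97 steps: -15.3 kcal/mol, 38%; 71 steps of the kind a 1,3-dipolar cycloaddition of nitrous oxide to an alkene: +0.9 kcal/mol, 42%. At the more reliable ωB97M-V/def2-TZVP the median reaction energy for the Curtius rearrangement would be about -56 kcal/mol in place of -47.7 kcal/mol. At ωB97M-V/def2-TZVP the median reaction energy for the 1,3-dipolar cycloaddition of nitrous oxide to an alkene would be about -5 kcal/mol in place of +0.9 kcal/mol, so over half of the steps counted for it are downhill, not uphill.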